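Look at what is drawn on the board: `c1cc(/[N:6]=[CH:5]/[C:1]2=[C:8]([CH3:2])CCC2)ccn1>>c1cc([NH:6]/[CH:5]=[C:1]2/CCC[C:8]2=[CH2:2])ccn1`. The left-hand structure has a five-membered ring of carbons. C2 is a methyl carbon on C8, a ring atom that is double-bonded to C1. C1 carries C5, the imine carbon, and C5 is double-bonded to N6. N6 bears a pyridine ring, attached at the carbon para to the ring nitrogen. H2 is one of the three hydrogens on C2.

Comparing the two sides, we see that H2-C2 breaks and H2-N6 forms. C2-C8 rises to a double bond and C1-C5 rises to a double bond. C8-C1 drops to a single bond and C5-N6 drops to a single bond. The step drawn here, read from left to right, is a [1,5] sigmatropic shift of hydrogen from a methyl group, cis to the imine carbon and facing the lone pair of nitrogen, to the nitrogen of a 1-azadiene, giving a dienamine.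

What should one expect from these structures alone? The forecaster pictured one event here, and expected a single stage with one transition state and no intermediate. The forecaster argued that the methyl carbon-hydrogen bond would have to be stretched far before the remote nitrogen could bind the proton. The basic nitrogen should lower the barrier somewhat relative to an all-carbon shift. The forecaster judged that the methyl carbon-hydrogen bond would be unactivated beyond allylic stabilization, but that is mistaken: the conjugated imine also activates it through the C8-C1 double bond. The forecaster expected the product to be somewhat less stable than the reactant. The transition state should therefore stand central on the path. The carbon-hydrogen bond should be substantially broken before the nitrogen-hydrogen bond is well formed.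

Now we turn to the calculation. To keep our readings straight, unless the sentence names something else, read every energy as electronic energy at B3LYP-D3(BJ)/def2-SVP in the gas phase and every barrier as measured from the minimum at the reactant end of the path. The charges are IAO charges and the bond orders are of Wiberg's kind, in the IAO basis.

Where on the path does the transition state lie? The transition state comes at 41% of the stretch of the path in which the bonds change. There we keep our eyes on H2 and its two neighbours, C2 and N6: the point at 41% of the stretch of the path in which the bonds change has an electronic energy at B3LYP-D3(BJ)/def2-SVP in the gas phase of 25.5 kcal/mol above the minimum at the reactant end of the path, with 1.34 Å for H2-N6 (bond order 0.43), 1.39 Å for H2-C2 (0.45).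

The climb to this saddle point comes out as a barrier of 29.4 kcal/mol at ωB97M-V/def2-TZVP//B3LYP-D3(BJ)/def2-SVP in the gas phase, in electronic energy, above the minimum at the reactant end of the path. Right beside it stands a barrier of 25.5 kcal/mol at B3LYP-D3(BJ)/def2-SVP in the gas phase, in electronic energy, above the minimum at the reactant end of the path. The blind forecast of 32.0 kcal/mol for the barrier in electronic energy above the minimum at the reactant end of the path at B3LYP-D3(BJ)/def2-SVP in the gas phase turned out 6.5 kcal/mol too high.

Do the two bonds to H2 change together or one after the other? H2-N6 has made half of its change by 42% of the stretch of the path in which the bonds change, and H2-C2 has made half of its change by 40% of that stretch. The blind forecast that H2-C2 would change before H2-N6 along the path stays open: the calculation does not settle it.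

As to where the saddle point stands between the two ends, the blind forecast that the transition state would be central holds: at the transition state the two forming and breaking bonds stand, on average, at 50% of their change in bond order; under 40% counts as early and over 60% as late, so it is central; the per cent of the stretch measures something else, the place on the way. The shape of the whole path: the blind forecast that the path would run in one stage holds: the path has a single stage.

Then we take up H2-N6 and H2-C2 again: the point at 96% of the stretch of the path in which the bonds change has an electronic energy at B3LYP-D3(BJ)/def2-SVP in the gas phase of 7.6 kcal/mol above the minimum at the reactant end of the path, with 1.02 Å for H2-N6 (bond order 0.82), 1.94 Å for H2-C2 (0.05). From the point at 96% of that stretch the energy has 6.3 kcal/mol yet to fall to the minimum at the product end of the path. The step closes with a reaction energy of 1.3 kcal/mol at B3LYP-D3(BJ)/def2-SVP in the gas phase, in electronic energy, between the minima at the two ends of the path.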